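`O=[c:8]1[o:2][n:4][c:9](-[c:6]2ccc(-c3ncco3)nc2)[o:5]1`

Four bonds have to be made or broken here, C6-N4, C6-C9, N4-O2 and C8-O5, and you can find each of them in the reaction as drawn: `O=[c:8]1[o:2][n:4][c:9](-[c:6]2ccc(-c3ncco3)nc2)[o:5]1>>O=[C:8]=[O:2].c1coc(-c2cc[c:6]([N:4]=[C:9]=[O:5])cn2)n1`. The step drawn here, read from left to right, is a loss of carbon dioxide from a dioxazolone to an isocyanate (the Lossen type).

What do you have on the left? One molecule, `O=c1onc(-c2ccc(-c3ncco3)nc2)o1`, the dioxazolone: a five-membered ring of two carbons, two oxygens and one nitrogen, joined by a single bond to a pyridine ring. What do you have on the right? Two molecules: carbon dioxide, `O=C=O`, and the isocyanate `O=C=Nc1ccc(-c2ncco2)nc1`.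

Now read the labels on the left. C8 is the carbonyl carbon of the ring, bonded to O2 and O5; O2 is bonded to N4, N4 to C9, and C9 to O5. C9 also carries C6, a carbon of the pyridine ring.

Which bond is new? C6-N4 forms: C6 passes from C9 to N4, and C6-C9 is lost. Which others are gone? N4-O2 breaks and C8-O5 breaks. That frees C8 with O2 and its carbonyl oxygen, and O2-C8 rises to a double bond in carbon dioxide. On the other fragment, C9-O5 rises to a double bond, and N4 stands between C6 and C9.

What else sits near the reacting atoms? You find the pyridine nitrogen two bonds from C6. On the pyridine carbon para to C6 you find an oxazole ring, joined through its carbon between nitrogen and oxygen.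

Each reaction energy is taken between the separate, relaxed molecules of the two sides; all energies are electronic energies in the gas phase; only the level of the energy changes: the geometries are those of B3LYP-D3(BJ)/def2-SVP. The reaction energy of this step is -42.0 kcal/mol at B3LYP-D3(BJ)/def2-SVP, -38.8 kcal/mol at ωB97M-V/def2-TZVP: a shift of +3.2 kcal/mol. Over 256 counted steps of this class, the shift has a median of +3.1 kcal/mol, eight of ten from +2.8 kcal/mol to +3.5 kcal/mol; this step, one of those counted, lies inside that span. For a further step of this class, add 3.1 kcal/mol to the value at B3LYP-D3(BJ)/def2-SVP, and the result estimates its reaction energy at ωB97M-V/def2-TZVP; the margin is 0.4 kcal/mol (how far the span above reaches from its median); the margin tells how well the one level can stand in for the other in this class, not how accurate either is. On this step: -42.0 kcal/mol plus 3.1 kcal/mol gives -38.9 kcal/mol, against -38.8 kcal/mol at ωB97M-V/def2-TZVP, 0.1 kcal/mol away, inside the margin.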